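`C/[N:2]=[N+:5](\C)[N-:7]c1ccccc1.CO[C:4]#[CH:8]>>CO[C:4]1=[CH:8][N:7](c2ccccc2)[N:5](C)[N:2]1C`

`C/[N:2]=[N+:5](\C)[N-:7]c1ccccc1.FC(F)(F)[C:4]#[CH:8]>>C[N:2]1[N:5](C)[N:7](c2ccccc2)[CH:8]=[C:4]1C(F)(F)F`

Each of the two reactions drawn here, read from left to right, is a 1,3-dipolar cycloaddition of an azimine to an alkyne.

The azimine stays the same in both reactions: `C/[N:2]=[N+:5](\C)[N-:7]c1ccccc1`, a chain of three nitrogens, N2, N5 and N7. N2 carries a methyl group and is drawn with a double bond to N5. N5 carries the second methyl group and a formal positive charge. N7 carries the phenyl ring and a formal negative charge. The partner is a terminal alkyne each time, with C4 and C8 joined by a triple bond and a hydrogen on C8.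

The bond changes are shared too. Two bonds form, N2-C4 and N7-C8, and no bond is drawn as breaking. N2-N5 drops to a single bond, and C4-C8 is drawn as a double bond in the product.

Only the group on C4 changes. The methoxy member has `[CH:8]#[C:4]OC`, with the group attached through its oxygen. The trifluoromethyl member has `[CH:8]#[C:4]C(F)(F)F`, with the group attached through its carbon. C4 is an atom that gains a bond, N2-C4, and the group sits directly on it.

Products: `CO[C:4]1=[CH:8][N:7](c2ccccc2)[N:5](C)[N:2]1C` from the methoxy member and `C[N:2]1[C:4](C(F)(F)F)=[CH:8][N:7](c2ccccc2)[N:5]1C` from the trifluoromethyl member. Each is a neutral five-membered ring of three nitrogens and two carbons, with no formal charges left on N5 or N7.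

Either member's barrier starts from the separated molecules; the barriers are given in electronic energy, in the gas phase; no structure is optimised anew for either level: the geometries are those of B3LYP-D3(BJ)/def2-SVP; two barriers that lie 1.0 kcal/mol or less apart count as too close to call.

The barriers at B3LYP/def2-SVP are 22.4 kcal/mol for the methoxy member and 15.9 kcal/mol for the trifluoromethyl member: the two lie 6.5 kcal/mol apart, and the trifluoromethyl member has the lower barrier.

For the methoxy member the barrier at B3LYP-D3(BJ)/def2-SVP is 12.8 kcal/mol, for the trifluoromethyl member it is 6.7 kcal/mol; between the two lies a gap of 6.1 kcal/mol, the trifluoromethyl member being the lower.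

The methoxy member's barrier moves by -9.6 kcal/mol from B3LYP/def2-SVP to B3LYP-D3(BJ)/def2-SVP, the trifluoromethyl member's by -9.2 kcal/mol: the gap (the trifluoromethyl member's barrier less the methoxy member's) goes from -6.5 kcal/mol to -6.1 kcal/mol and so moves by 0.4 kcal/mol.

Across 354 counted pairs of 297 reactions in this class, a barrier's move has a median size of 8.6 kcal/mol, a gap's move one of 0.4 kcal/mol, and eight of ten gaps move by no more than 0.8 kcal/mol; the order that is called at B3LYP/def2-SVP, in 214 pairs, stands at B3LYP-D3(BJ)/def2-SVP in 196, is turned round in 2 and is too close to call in 16; this pair is one of those counted.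

Should a further pair of this class come up, take the gap at B3LYP/def2-SVP as the estimate of the gap at B3LYP-D3(BJ)/def2-SVP, usually to within 0.8 kcal/mol; a barrier by itself moves by 8.6 kcal/mol in the median, at least twice as far as a gap (0.4 kcal/mol); the 0.8 kcal/mol comes from the spread of the gaps' moves and says nothing of the error of either level.

Worked on this pair: a move of 0.4 kcal/mol, within the allowance of 0.8 kcal/mol; the pair's order holds: the trifluoromethyl member has the lower barrier at B3LYP/def2-SVP and at B3LYP-D3(BJ)/def2-SVP.

How often such an estimate holds was counted on some computed cases of the class; for further cases it may hold less often.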